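Start with the drawing, and take the reacting atoms one at a time. Here is the reaction: `COC(=O)[C:8]#[N+:2][N-:4]C.C[C:9](CC(F)F)=[O:7]>>COC(=O)[C:8]1=[N:2][N:4](C)[C@:9](C)(CC(F)F)[O:7]1`. What sits on C8? A methyl ester group, joined through its carbonyl carbon, and C8 is drawn with a triple bond to N2. What sits on N4? A methyl group, and N4 is joined to N2 by a single bond. You can read the formal charges straight off the drawing: plus on N2, minus on N4. Now turn to the second molecule. C9 carries a methyl group and a methylene group, and that methylene group leads on to a carbon with two fluorine atoms. O7 is double-bonded to C9 and carries nothing else.

Now compare the two sides. Which bonds are new? C8-O7 and N4-C9 form, and you can trace the new ring through C8, N2, N4, C9 and O7. The product as drawn has a five-membered ring. O7-C9 drops to a single bond, and C8-N2 is drawn triple on the left and double on the right. In the product, C9 bears O7, N4, the methyl group and the methylene group.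

As drawn, from left to right, this step is a 1,3-dipolar cycloaddition of a nitrile imine to a carbonyl group.

Let us follow the path with the calculation as our guide. The setting, unless another is named: electronic energy, B3LYP-D3(BJ)/def2-SVP, the gas phase, with a barrier measured from the complex of the two partners. The bond orders are of Wiberg's kind, in the IAO basis. Look at the pairs C8 with O7 and N4 with C9: the point at 1% of the stretch of the path in which the bonds change has an electronic energy at B3LYP-D3(BJ)/def2-SVP in the gas phase of 4.7 kcal/mol above the complex of the two partners, with 2.56 Å for C8-O7 (bond order 0.04), 2.51 Å for N4-C9 (0.08).

Where does the transition state lie? The transition state lies at 44% of the stretch of the path in which the bonds change. How high does the path stand there? The calculation gives a barrier of 10.2 kcal/mol at B3LYP-D3(BJ)/def2-SVP in the gas phase, in electronic energy, above the complex of the two partners. Beside it stands a barrier of 12.5 kcal/mol at ωB97M-V/def2-TZVP//B3LYP-D3(BJ)/def2-SVP in the gas phase, in electronic energy, above the complex of the two partners.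

How far have the two forming bonds come at the transition state? The two forming bonds have made 26% of their change in bond order at the transition state, on average: by that measure (under 40% early, over 60% late) it is early; where it lies on the way, in per cent of the stretch, is another measure. And do they change together or one after the other? Along the path N4-C9 and C8-O7 change together. The path has a single stage.

On the descent, look again at the pairs C8 with O7 and N4 with C9: the point at 75% of the stretch of the path in which the bonds change has an electronic energy at B3LYP-D3(BJ)/def2-SVP in the gas phase of 4.9 kcal/mol below the complex of the two partners, with 1.70 Å for C8-O7 (bond order 0.71), 1.85 Å for N4-C9 (0.66). From the point at 75% of that stretch the energy has 35.8 kcal/mol yet to fall to the minimum at the product end of the path. The step comes out with a -40.7 kcal/mol reaction energy at B3LYP-D3(BJ)/def2-SVP in the gas phase, in electronic energy, between the minima at the two ends of the path.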